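How high is the barrier of the step below, and how long are its forming bonds at the saddle point?

The reaction as drawn is `c1c(C(/[CH:8]=[CH:4]/c2cc3c(OCC3)cc2)=O)ccc(SC)c1.[CH:2]1=[CH:6][CH:5]=[CH:9]C1>>c1(SC)ccc(cc1)C([C@H:8]1[C@H:4](c2cc3CCOc3cc2)[C@@H:2]2[CH:6]=[CH:5][C@H:9]1C2)=O`. In the substrate, C8 and C4 are the two carbons of the alkene. C8 carries the ketone carbonyl, whose other side is a benzene ring with a methylthio group. C4 carries a benzene ring fused to a five-membered ring that contains an oxygen atom. In the cyclopentadiene, C2 is double-bonded to C6 and C5 is double-bonded to C9, while C2 and C9 are both joined to the methylene carbon of the ring. Between the two sides, C4-C2 and C8-C9 form. C8-C4, C2-C6 and C5-C9 each drop to a single bond, and C6-C5 turns into a double bond. In kind, the step is a Diels-Alder reaction.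

The forecaster saw the drawings, the changing bonds, the method and the questions, and no number. The forecaster reasoned that the cyclopentadiene should pay little to reach the transition state, being locked in the reactive shape. It reasoned that the ketone should withdraw electron density from the double bond and that the substrate should be only moderately activated. The forecaster argued that the sulfur-bearing ring on the carbonyl and the oxygen-bearing ring at C4 should both reduce electrophilicity. The forecaster expected addition to sacrifice the extended conjugation of the enone and expected the group at C4 to hinder the approach. Against this, the forecaster reasoned that no entropy penalty would count and that the large aryl groups should gain dispersion contact with the cyclopentadiene. It also reasoned that the gas phase and the lack of a Lewis acid would offer no further help.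

For the lengths, the forecaster reasoned that the ketone should polarize the alkene and that C4, the beta carbon, should be the electrophilic end. The forecaster pictured an asynchronous but concerted transition state, with C2 bonding to C4 ahead of C9 bonding to C8. It expected the donating aryl ring at C4 to temper that asynchrony by reducing the electrophilicity of C4 and hindering its approach.

The source of the energies and geometries is OrbMol v2 (a neural network potential). The potential was fitted to ωB97M-V/def2-TZVPD. Energies and geometries both carry a correction from a small network taught on similar steps at the potential's target DFT level. The scale is gas-phase electronic energy, from the separate molecules.

The step comes with a 12.7 kcal/mol barrier. The blind forecast of 14.0 kcal/mol for the barrier lies 1.3 kcal/mol over the calculated value. For the overall step, the calculation gives a reaction energy that comes to -26.1 kcal/mol, between the separate, relaxed molecules of the two sides. The path was followed from a single initial conformer.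

Now the bonds at the transition state. Bond orders (Wiberg) and charges were taken from GFN2-xTB. The saddle point shows C4-C2 with a bond order of 0.34 at the saddle point and C8-C9 with a bond order of 0.28. The alkene of the substrate appears with C8-C4 with a bond order of 1.41. The cyclopentadiene ring has C2-C6 with a bond order of 1.44, C6-C5 with a bond order of 1.40 and C5-C9 with a bond order of 1.48.

Now the distances. The optimised structures have C4-C2 measuring 1.57 Å at the end of the path and C4-C2 measuring 2.14 Å at the transition state. The guess of 2.12 Å for C4-C2 is 0.02 Å shorter than the calculated value. The other forming bond shows C8-C9 measuring 1.58 Å at the path's product end and C8-C9 measuring 2.27 Å at the transition state. The guess of 2.42 Å for C8-C9 is 0.15 Å longer than the calculated value. The carbonyl group on the alkene lies away from the diene (exo), and the other approach is not told here.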